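The forecaster saw the structures, the bonds that change, the level and the medium; it saw no number of the calculation. I start from that same place: structures first, numbers later.

Here is the step: `CC[N:3]=[N+:2]=[N-:1].CS(=O)(=O)[C:4](C)=[CH2:8]>>CC[N:3]1[N:2]=[N:1][C@:4](C)(S(C)(=O)=O)[CH2:8]1`. As drawn, from left to right, this step is a 1,3-dipolar cycloaddition of an azide to an alkene. Partner A is `CC[N:3]=[N+:2]=[N-:1]`, which bears N1, N2 and N3, and partner B is `[CH2:8]=[C:4](C)S(C)(=O)=O`, which bears C4 and C8.

I read the drawing atom by atom. N3 carries the ethyl group. N1 is the terminal nitrogen of the chain, and N2 sits between N3 and N1. C8 is the methylene end of the double bond. C4 is the other end, and it carries a methyl group and the methylsulfonyl group. Now the changes. N3-C8 forms. N1-C4 forms. A ring of five atoms closes: N3, N2, N1, C4 and C8. The C8-C4 double bond drops to a single bond. N3-N2 drops to a single bond as well. In the drawn product, C4 is bonded to N1, C8, the methyl carbon and the sulfur. That settles the drawing.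

Now the forecast, which comes before any number. The forecaster reasoned that bending the linear azide would carry an intrinsic cost. It reasoned that lost translation and rotation would add to the free-energy barrier. It thought the sulfonyl group should ease the climb. It assumed the two groups on C4 would counteract that help. The forecaster inferred a figure for the barrier from these costs. The forecaster reasoned that the two groups on C4 would make N1-C4 the longer forming bond at the transition state. It expected N3-C8 to be the shorter one. The forecaster argued that a strongly exergonic reaction should have an early transition state.

I turn to the saddle point and take one thing at a time. The path runs in one stage, and the saddle point has a single imaginary frequency of 406i cm-1. What does that mode do? Of the stretching of the two forming bonds in the imaginary mode, N3-C8 makes up 48%.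

Now the lengths, one bond after the other. The optimised structure has N3-C8 at 2.08 Å at the transition state. The forecast of 2.15 Å for N3-C8 was 0.07 Å too long, which counts as a hit. On the path I then reach N3-C8 at 1.46 Å at the product end of the path. I go back to the saddle point for the partner bond, where the computed geometry has N1-C4 at 2.24 Å at the transition state. The forecast of 2.38 Å for N1-C4 was 0.14 Å too long, which counts as a hit. Closing the ring leaves N1-C4 at 1.48 Å at the product end of the path.

Lengths alone do not tell me how far the bonding has moved, so I need a second measure. The charges are IAO charges and the bond orders are of Wiberg's kind, in the IAO basis, at B3LYP-D3(BJ)/def2-SVP. With that settled, I ask how far the bonds have come. The saddle point shows an N3-C8 bond order of 0.37 at the transition state and an N1-C4 bond order of 0.30. Inside the partners I read an N3-N2 bond order of 1.45, a C8-C4 bond order of 1.53 and an N2-N1 bond order of 2.12. The two forming bonds have made 34% of their change in bond order on average. The blind forecast that the transition state would be early holds: this is an early transition state.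

Next, the charges, each atom beside its own starting value. At the alkyl-bearing nitrogen I set a charge of -0.28 e on N3 at the reactant end of the path beside a charge of -0.17 e on N3 at the transition state. At the methylene carbon I set a charge of -0.26 e on C8 at the reactant end of the path beside a charge of -0.24 e on C8 at the transition state. Then I count the partners as wholes. Partner A has given up 0.04 e of charge at the transition state, and partner B has taken up 0.04 e of charge at the transition state.

Now the energies, and I take the ends of the step before the climb. The level is ωB97M-V/def2-TZVP//B3LYP-D3(BJ)/def2-SVP in the gas phase, the energies are given in free energy (harmonic, 1 atm) and a barrier is counted from the separated molecules, unless something else is named. The whole step comes to a reaction energy of -15.9 kcal/mol between the separate, relaxed molecules of the two sides, in free energy (harmonic, 1 atm) at ωB97M-V/def2-TZVP//B3LYP-D3(BJ)/def2-SVP in the gas phase.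

What does the saddle point cost each partner? The electronic distortion energy of partner B at B3LYP-D3(BJ)/def2-SVP in the gas phase, 9.4 kcal/mol, is smaller than that of partner A, 19.6 kcal/mol. I put the pieces of the climb side by side. The 19.6 kcal/mol of electronic energy to distort partner A, the 9.4 kcal/mol of electronic energy to distort partner B and the electronic interaction energy of -20.9 kcal/mol between them add up to the barrier of 8.1 kcal/mol in electronic energy above the separated molecules at B3LYP-D3(BJ)/def2-SVP in the gas phase.

Next I swap the medium. At B3LYP-D3(BJ)/def2-SVP, in electronic energy, a conductor-like polarizable continuum model of acetonitrile in place of the gas phase raises the barrier, counted from the separated molecules, by 3.1 kcal/mol. Also, at B3LYP-D3(BJ)/def2-SVP, in electronic energy, the SMD (solvation model based on density) continuum model of acetonitrile in place of the gas phase raises the barrier, counted from the separated molecules, by 1.6 kcal/mol.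

One number remains, the free-energy barrier across the methods. On the geometries optimised at B3LYP-D3(BJ)/def2-SVP, the saddle point's and those of the minima on both sides, the barrier in free energy (harmonic, 1 atm) above the separated molecules in the gas phase comes to 22.8 kcal/mol at B3LYP-D3(BJ)/def2-SVP, 22.9 kcal/mol at B3LYP-D3(BJ)/6-31G(d), 32.3 kcal/mol at M06-2X/def2-TZVP, 22.7 kcal/mol at PBE0-D3(BJ)/def2-SVP and 30.1 kcal/mol at ωB97M-V/def2-TZVP. The blind forecast of 28.0 kcal/mol for the barrier in free energy (harmonic, 1 atm) above the separated molecules at ωB97M-V/def2-TZVP//B3LYP-D3(BJ)/def2-SVP in the gas phase was 2.1 kcal/mol too low.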